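`[CH2:5]=[N+:9]=[N-:3].Fc1cc(F)cc(C[C:2]#[CH:6])c1>>Fc1cc(F)cc(C[C:2]2=[CH:6][N:3]=[N:9][CH2:5]2)c1`

`C[CH:5]=[N+:9]=[N-:3].Fc1cc(F)cc(C[C:2]#[CH:6])c1>>C[C@@H:5]1[N:9]=[N:3][CH:6]=[C:2]1Cc1cc(F)cc(F)c1`

As drawn, from left to right, either reaction is a 1,3-dipolar cycloaddition of a diazo compound to an alkyne.

The one change sits on C5: where the hydrogen member has two hydrogens on that carbon, the methyl member has one hydrogen and one methyl group. The diazo partner is diazomethane in the hydrogen member and diazoethane in the methyl member, each with a chain of three atoms, C5, N9 and N3, a formal plus charge on N9 and a formal minus charge on N3. The alkyne partner is the same molecule in both reactions. Its terminal carbon, C6, carries a hydrogen; the triple bond runs from there to C2, and a methylene links C2 to a benzene ring with two fluorine atoms, both meta to that methylene. In both reactions two bonds form, C5-C2 and N3-C6, and neither reaction is drawn with a bond breaking outright. C5-N9 drops to a single bond, and the triple bond C2-C6 drops to a double bond. The methyl group stands directly on C5, one of the atoms that takes a new bond. Each product is a five-membered ring of C2, C6, N3, N9 and C5, with one double bond between C2 and C6 and another between N3 and N9, and the benzyl arm stays on C2. In the hydrogen member's product C5 is a ring methylene; in the methyl member's product it is a stereocentre, drawn as one mirror form.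

For either member a barrier is the height above the separated molecules; at 1.0 kcal/mol or less a gap counts as too close to call; every barrier below is computed at B3LYP-D3(BJ)/def2-SVP in the gas phase; one set of geometries, from B3LYP-D3(BJ)/def2-SVP, serves both kinds of energy, and the harmonic frequencies come from there too; a free energy here means 298.15 K and an ideal gas at 1 atm for every molecule; the free energy, unlike the electronic energy, counts that two separate molecules give up free motion to reach one saddle point.

For the hydrogen member the barrier in electronic energy is 13.3 kcal/mol, for the methyl member it is 10.6 kcal/mol; between the two lies a gap of 2.7 kcal/mol, the methyl member being the lower.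

The hydrogen member's barrier stands at 26.1 kcal/mol and the methyl member's at 24.7 kcal/mol in free energy; the gap is 1.4 kcal/mol, and the lower barrier is the methyl member's.

The barriers move by +12.8 kcal/mol for the hydrogen member and by +14.1 kcal/mol for the methyl member between electronic energy and free energy; taken as the methyl member's barrier less the hydrogen member's, the gap is -2.7 kcal/mol in electronic energy and -1.4 kcal/mol in free energy, a move of 1.3 kcal/mol.

With 327 pairs of 313 reactions of this class counted, a barrier's move has a median size of 12.8 kcal/mol, a gap's move one of 0.6 kcal/mol, and eight of ten gaps move by no more than 1.1 kcal/mol; of the 226 pairs whose gap is called in electronic energy, the order is kept in free energy by 196, turned round by none and too close to call for 30; this pair is one of those counted.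

With a further pair of the class in view, the estimate of the gap in free energy is the gap in electronic energy, to within 1.1 kcal/mol in eight cases of ten; against a gap's 0.6 kcal/mol, a barrier's own median move is 12.8 kcal/mol: twice as much or more; these numbers leave aside how near the harmonic treatment comes to the truth.

This pair's gap moves by 1.3 kcal/mol, beyond the 1.1 kcal/mol that eight of ten keep; the pair's order holds: the methyl member has the lower barrier in electronic energy and in free energy.

How often such an estimate holds was counted on some computed cases of the class; for further cases it may hold less often.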